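Two bonds have to form in `C[C:8]#[N:4].C[C:2](C)(N)[CH:5]=O>>C/[C:8](=[N:4]/[CH:5]=O)[C:2](C)(C)N`, C2-C8 and C5-N4, and one has to break, C2-C5. In `C[C:2](C)(N)[CH:5]=O` the carbon C2 carries two methyl groups and an amino group, and it is joined to the formyl carbon C5. In `C[C:8]#[N:4]` the carbon C8 carries one methyl group and is joined to N4 by a triple bond. The drawn product `C/[C:8](=[N:4]/[CH:5]=O)[C:2](C)(C)N` has C8 bonded to C2 and to N4, and the bond between C8 and N4 is drawn double there. The formyl carbon C5 now stands on N4, so the formyl group has changed places: it has left C2, and C2 has taken up its new bond to C8. The amino group and the two methyl groups stay on C2, and the methyl group stays on C8. Four atoms carry all these changes: C2, C5, N4 and C8. At the transition state these reacting atoms form a ring of four atoms. The path has a single stage.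

Energies and bond orders come next. Unless something else is named, an energy here is an electronic energy at B3LYP-D3(BJ)/def2-SVP in the gas phase, and a barrier is counted from the complex of the two partners. By bond order is meant the Wiberg bond order in the IAO basis, by charge the IAO charge. Three bonds are the ones to look at along the path: C2-C8, C5-N4 and C2-C5. Which distances does a point near the start of the stretch show for them? 26% into the stretch of the path in which the bonds change, the electronic energy at B3LYP-D3(BJ)/def2-SVP in the gas phase stands at 75.4 kcal/mol above the complex of the two partners; C2-C8 is 2.60 Å long (bond order 0.05), C5-N4 is 1.89 Å long (0.28), C2-C5 is 1.97 Å long (0.63).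

Where on the path does the transition state lie? The transition state comes at 39% of the stretch of the path in which the bonds change. What lengths and bond orders do C2-C8, C5-N4 and C2-C5 have at that point? 39% into the stretch of the path in which the bonds change, the electronic energy at B3LYP-D3(BJ)/def2-SVP in the gas phase stands at 86.4 kcal/mol above the complex of the two partners; C2-C8 is 2.50 Å long (bond order 0.21), C5-N4 is 1.70 Å long (0.55), C2-C5 is 2.15 Å long (0.37). How high is the barrier? The climb comes out as a barrier in electronic energy above the complex of the two partners at B3LYP-D3(BJ)/def2-SVP in the gas phase that comes to 86.4 kcal/mol. Beside it stands a barrier in electronic energy above the complex of the two partners at ωB97M-V/def2-TZVP//B3LYP-D3(BJ)/def2-SVP in the gas phase that comes to 91.5 kcal/mol. How far have the bond changes come at the transition state? Judged by how far the bond changes have come at the transition state, 44% on average (under 40% early, over 60% late), the transition state is central; the per cent of the stretch says where it lies on the way, which is another measure.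

Beyond the transition state the atoms to look at are C2 and C5, and then C8 and N4. 98% into the stretch of the path in which the bonds change, the electronic energy at B3LYP-D3(BJ)/def2-SVP in the gas phase stands at 24.2 kcal/mol above the complex of the two partners; C2-C8 is 1.80 Å long (bond order 0.86), C5-N4 is 1.40 Å long (1.06), C2-C5 is 2.69 Å long (0.00). The point at 98% of that stretch is not the path's end: its energy stands 32.6 kcal/mol above the minimum at the product end of the path. The calculation finds a reaction energy in electronic energy between the minima at the two ends of the path at B3LYP-D3(BJ)/def2-SVP in the gas phase that comes to -8.4 kcal/mol.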